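`F[C:8][F:5].CC[C:2]#[C:3]C1OCCO1>>CC[C:2]1=[C:3](C2OCCO2)[C:8]1(F)[F:5]`

`F[C:8][F:5].CC[C:2]#[C:3]c1ccc(C(C)=O)cc1>>CC[C:2]1=[C:3](c2ccc(C(C)=O)cc2)[C:8]1(F)[F:5]`

Taken from left to right as drawn, each of the two reactions is an addition of a singlet carbene to an alkyne (a cyclopropene forms).

The carbene is common to both reactions: the left-hand side of the 1,3-dioxolan-2-yl member and that of the 4-acetylphenyl member each hold `F[C:8][F:5]`, whose C8 carries two fluorine atoms, one of them labelled F5. Beside it stands an alkyne with the triple bond C2-C3 and an ethyl group on C2. The one changed group is the substituent on C3. The 1,3-dioxolan-2-yl group is a saturated five-membered ring of three carbon and two oxygen atoms. In the 1,3-dioxolan-2-yl member it is joined to C3 through the ring carbon between the two oxygen atoms. In the 4-acetylphenyl member, C3 bears a benzene ring through one ring carbon, and the acetyl group stands further off, on the ring carbon opposite. Each right-hand side is a single molecule containing a three-membered carbon ring. Its ring atoms are C2, C3 and C8. The bonds C8-C2 and C8-C3 form, and they are absent from the left-hand side. Of the triple bond C2-C3, one bond is gone: the right-hand side shows C2-C3 as a double bond. C3 is itself an atom whose bonds change, so the changed group sits directly on such an atom on each side: on an alkyne carbon on the left, on a ring carbon of the double bond on the right.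

A difference of 1.0 kcal/mol or less is too close to call; above that, the lower reaction energy is the more negative or less positive one; only the kind of energy changes; level and medium stay B3LYP-D3(BJ)/def2-SVP and the gas phase; the structures of reactants and products were optimised once, at B3LYP-D3(BJ)/def2-SVP, and their harmonic frequencies come from that level too; both reaction energies are defined alike: the difference between the separate, relaxed molecules of the two sides, with the left-hand side subtracted; in the free energies the temperature is 298.15 K and each molecule is an ideal gas at 1 atm; where two molecules become one, the free motion of two is traded for vibration in one, and the entropy so lost puts the reaction energy in free energy above the electronic one.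

In electronic energy, -59.4 kcal/mol is computed as the reaction energy of the 1,3-dioxolan-2-yl member, -57.2 kcal/mol as that of the 4-acetylphenyl member; the two differ by 2.2 kcal/mol, with the 1,3-dioxolan-2-yl member the lower.

The 1,3-dioxolan-2-yl member's reaction energy in free energy amounts to -41.4 kcal/mol, the 4-acetylphenyl member's to -40.6 kcal/mol: a difference of 0.8 kcal/mol, too close to call.

The 4-acetylphenyl member's reaction energy less the 1,3-dioxolan-2-yl member's equals the energy of an exchange on paper, in which the 4-acetylphenyl member's reaction runs forwards and the 1,3-dioxolan-2-yl member's backwards.

The step from electronic energy to free energy changes the reaction energy of the 1,3-dioxolan-2-yl member by +18.0 kcal/mol and that of the 4-acetylphenyl member by +16.6 kcal/mol; the difference was +2.2 kcal/mol and becomes +0.8 kcal/mol: a change of 1.4 kcal/mol.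

For 249 counted pairs from 147 reactions of the class, this change of the kind of energy shifts a reaction energy by 15.8 kcal/mol and the difference within a pair by 0.4 kcal/mol, median sizes; in eight pairs out of ten the difference changes by at most 0.8 kcal/mol; 101 pairs can be ranked in electronic energy, and in free energy the ranking is unchanged in 63, reversed in none and lost, as too close, in 38; this pair is one of the pairs counted for the class.

For one more pair from the class, carry the difference in electronic energy over unchanged; eight times out of ten the difference in free energy lies within 0.8 kcal/mol of that; of the 101 ranked pairs the ranking survives in 63; a difference changes by 0.4 kcal/mol in the median, a reaction energy on its own shifts by 15.8 kcal/mol: at least twice as much; the 0.8 kcal/mol reflects how the differences scatter, not how accurate the harmonic treatment is.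

Carried over unchanged, this pair's difference would be off by 1.4 kcal/mol, outside the 0.8 kcal/mol allowed; the 1,3-dioxolan-2-yl member lies lower in electronic energy, while in free energy no lower member can be named.

How often such an estimate holds was counted on some computed cases of the class; for further cases it may hold less often.

With the geometries unchanged, a better level, ωB97M-V/def2-TZVP, gives electronic reaction energies of -52.6 kcal/mol for the 1,3-dioxolan-2-yl member and -51.4 kcal/mol for the 4-acetylphenyl member.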